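In `CC(=O)[C:3]#[N+:4][O-:5].CO[C:6](C)=[CH2:7]>>CO[C@@:6]1(C)[C:3](C(C)=O)=[N:4][O:5][CH2:7]1`, an acetyl group sits on C3, next to the triple bond C3-N4, while a methoxy group and a methyl group sit on C6, and C7 is a methylene end. The step drawn here, read from left to right, is a 1,3-dipolar cycloaddition of a nitrile oxide to an alkene. The left side holds two molecules. One is the nitrile oxide `CC(=O)[C:3]#[N+:4][O-:5]`, in which N4 carries a formal positive charge and its neighbour O5 a formal negative charge. The other is the alkene `CO[C:6](C)=[CH2:7]`, with C6 and C7 joined by a double bond and the methoxy oxygen bound directly to C6. The right side holds one molecule, `CO[C@@:6]1(C)[C:3](C(C)=O)=[N:4][O:5][CH2:7]1`, built on a ring of five atoms: C3, N4, O5, C7 and C6. Two bonds form: C3-C6 joins the nitrile carbon to the alkene carbon that bears the methoxy group, and O5-C7 joins the oxygen to the methylene carbon. C3-N4, triple on the left, is drawn double on the right, and C6-C7 drops to a single bond. No pair of atoms loses its bond entirely as drawn. The formal charges on N4 and O5 are absent from the product. C6 is a stereocentre there, drawn with one configuration, its four neighbours being the methoxy oxygen, the methyl carbon, C3 and C7. Each reaction energy is taken between the separate, relaxed molecules of the two sides; the geometries come from B3LYP-D3(BJ)/def2-SVP and stay the same at both levels; all energies are electronic energies in the gas phase. This step's reaction energy reads -42.6 kcal/mol at M06-2X/def2-TZVP and -46.0 kcal/mol at ωB97M-V/def2-TZVP: the reaction energy shifts by -3.4 kcal/mol. In this class, with 1,539 steps counted, the shift has a median of -4.3 kcal/mol, eight of ten from -5.1 kcal/mol to -3.3 kcal/mol; this step is among those counted and lies inside that span. As to a further step of the class, the estimate of the reaction energy at ωB97M-V/def2-TZVP is the value at M06-2X/def2-TZVP less 4.3 kcal/mol, give or take 1.0 kcal/mol (how far that span reaches from its median); the margin is on the shift between the two levels alone, not on how accurate either level is. For this step the rule yields -42.6 kcal/mol less 4.3 kcal/mol, that is -46.9 kcal/mol; the calculation at ωB97M-V/def2-TZVP has -46.0 kcal/mol; the difference, 0.9 kcal/mol, is inside the margin.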